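`COC(=O)[N-:6]/[N+:5](C)=[N:7]/C.C1C[CH:4]=[CH:1]O1>>COC(=O)[N:6]1[N:5](C)[N:7](C)[C@H:1]2OCC[C@@H:4]12`

`C/[N:7]=[N+:5](\C)[N-:6]C(=O)C(F)(F)F.C1C[CH:4]=[CH:1]O1>>C[N:7]1[N:5](C)[N:6](C(=O)C(F)(F)F)[C@H:4]2CCO[C@@H:1]12`

As drawn, from left to right, either reaction is a 1,3-dipolar cycloaddition of an azimine to an alkene.

The methoxycarbonyl member and the trifluoroacetyl member share the same alkene and the same three-nitrogen chain in the azimine. The alkene is a ring of five atoms, one oxygen and four carbons, with a double bond between C1 and C4; C1 is bonded to the ring oxygen and C4 to a ring methylene carbon. The azimine chain runs N7, N5, N6. N7 carries a methyl group and is joined by a double bond to N5, which carries a second methyl group and the formal positive charge. N5 is joined by a single bond to N6, which carries the formal negative charge. In both members two bonds form: N7-C1 closes at one end of the dipole and N6-C4 at the other. No bond is drawn as breaking; N7-N5 drops to a single bond, and C1-C4 drops to a single bond. The one group that is changed stands directly on N6, an atom that gains a bond. In the methoxycarbonyl member, N6 carries a carbonyl carbon bearing a methoxy group; in the trifluoroacetyl member, it carries a carbonyl carbon bearing a trifluoromethyl group. Each product is a neutral bicycle: a new ring of five atoms, N5, N6, N7, C1 and C4, shares the C1-C4 bond with the oxygen ring. The methyl groups stay on N5 and N7, and the varied group stays on N6.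

The two barriers have the same kind of zero: the separated molecules; the geometries come from B3LYP-D3(BJ)/def2-SVP for both kinds of energy, the harmonic frequencies from the same level; gaps of 1.0 kcal/mol or less are left uncalled; all barriers here come from one level, B3LYP-D3(BJ)/def2-SVP, in the gas phase; the zero-point-corrected energy is the electronic energy plus the zero-point energy of the harmonic vibrations. For the methoxycarbonyl member the barrier in electronic energy is 4.0 kcal/mol, for the trifluoroacetyl member it is 3.1 kcal/mol; with 0.9 kcal/mol between the two, the barriers are too close to call. The barriers in the zero-point-corrected energy are 5.5 kcal/mol for the methoxycarbonyl member and 4.4 kcal/mol for the trifluoroacetyl member; between the two lies a gap of 1.1 kcal/mol, the trifluoroacetyl member being the lower. The change from electronic energy to the zero-point-corrected energy moves the methoxycarbonyl member's barrier by +1.5 kcal/mol and the trifluoroacetyl member's by +1.3 kcal/mol; with its sign, as the trifluoroacetyl member's barrier less the methoxycarbonyl member's, the gap reads -0.9 kcal/mol and then -1.1 kcal/mol: a move of 0.2 kcal/mol. Among 189 counted pairs that 162 reactions of the class form, the same change of the kind of energy moves a barrier by 1.7 kcal/mol in the median and a pair's gap by 0.2 kcal/mol, sizes without sign; eight of ten gaps move by 0.4 kcal/mol or less; 117 of the pairs have a gap that is called in electronic energy: in the zero-point-corrected energy the order is kept in 112 of these, turned round in none and too close to call in 5; the count takes in this pair too. For a further pair of this class, carry the gap over from electronic energy to the zero-point-corrected energy unchanged and allow 0.4 kcal/mol, which covers eight cases of ten; a barrier by itself moves by 1.7 kcal/mol in the median, at least twice as far as a gap (0.2 kcal/mol); the 0.4 kcal/mol comes from the spread of the gaps' moves and says nothing of the error of the harmonic treatment. The gap of this pair moves by 0.2 kcal/mol, which lies within the 0.4 kcal/mol that covers eight cases of ten; too close to call in electronic energy, the pair's order is called in the zero-point-corrected energy: the trifluoroacetyl member has the lower barrier.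

How often such an estimate holds was counted on some computed cases of the class; for further cases it may hold less often.

Each member's transition state is the endo one; the exo paths are not compared here. Outside that comparison, on the same geometries, the more reliable ωB97M-V/def2-TZVP gives electronic barriers of 13.4 kcal/mol for the methoxycarbonyl member and 12.4 kcal/mol for the trifluoroacetyl member.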